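`O=[N+]([O-])c1cccc(/[CH:3]=[S+:9]/[O-:5])c1.FC(F)(F)[C:7]#[CH:2]`

Let us start with what sits on the reacting atoms. C3 carries one hydrogen and a benzene ring with a nitro group in the meta position, and it is double-bonded to S9, which carries O5. C7 carries the trifluoromethyl group, C2 carries one hydrogen, and the two are joined by a triple bond. We write the whole step on the board: `O=[N+]([O-])c1cccc(/[CH:3]=[S+:9]/[O-:5])c1.FC(F)(F)[C:7]#[CH:2]>>O=[N+]([O-])c1cccc([C@@H:3]2[S:9][O:5][CH:2]=[C:7]2C(F)(F)F)c1`. Partner A is `O=[N+]([O-])c1cccc(/[CH:3]=[S+:9]/[O-:5])c1`, which bears C3, O5 and S9, and partner B is `[CH:2]#[C:7]C(F)(F)F`, which bears C2 and C7. As drawn, from left to right, this step is a 1,3-dipolar cycloaddition of a sulfine (a thiocarbonyl oxide) to an alkyne.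

Reading across the arrow, two bonds form, C3-C7 and O5-C2. C3-S9 drops to a single bond, and C7-C2 is drawn triple on the left and double on the right. The product ring holds five atoms, namely C3, S9, O5, C2 and C7.

What should we look for at the saddle point? From the structures alone, the forecaster reasoned that C3-C7 would be the more advanced of the two new bonds. It reasoned that the carbon end of the dipole should carry the larger frontier coefficient, and it reasoned that the oxygen end should form its bond later as the ring closes. The forecaster thought that the trifluoromethyl group should polarize the alkyne so that C7 would engage C3 strongly, while C2 would meet O5 at a longer distance. For the barrier, the forecaster judged the pairing of an electron-poor dipole with an electron-poor alkyne to be mismatched, and it expected no strong charge-transfer stabilization.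

Now we go to the saddle point itself. The optimised structure has C3-C7 at 2.33 Å and O5-C2 at 2.03 Å at the transition state. The forecast of 2.20 Å for C3-C7 came out 0.13 Å too short, which counts as a hit. On the carbon-oxygen distance, the forecast of 2.32 Å for O5-C2 came out 0.29 Å too long.

Next we need a yardstick for how far each bond has come: the charges are IAO charges and the bond orders are of Wiberg's kind, in the IAO basis, at B3LYP-D3(BJ)/def2-SVP. The bond order of C3-C7 at the transition state, 0.27, is smaller than that of O5-C2, 0.35. Of the bonds already drawn in the partners, the saddle point has a bond order of 1.33 for C3-S9 at the transition state, a bond order of 2.47 for C7-C2 and a bond order of 1.15 for S9-O5. Counting progress, C3-C7 has covered 27% of the way to its product bond order, and O5-C2 has covered 29% of the way to its product bond order. On average the two forming bonds stand at 28% of their change in bond order, and the saddle point is early. Along the path the bonds change in one stage. On how the two forming bonds compare, the blind forecast that C3-C7 would be further along than O5-C2 at the transition state does not hold: at the transition state, O5-C2 and C3-C7 are about equally far along.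

Which partner gives electrons? In the calculation, partner A has given up 0.05 e of charge at the transition state, and partner B has taken up 0.05 e of charge at the transition state. Turning to the frontier orbitals, the gap from the HOMO of partner A to the LUMO of partner B at B3LYP-D3(BJ)/def2-SVP, 6.5 eV, is larger than the gap from the HOMO of partner B to the LUMO of partner A at B3LYP-D3(BJ)/def2-SVP, 5.7 eV.

Only now do we ask how high the step is. Our convention goes on the board: unless something else is named, an energy here is an electronic energy at ωB97M-V/def2-TZVP on geometries from B3LYP-D3(BJ)/def2-SVP in the gas phase, and a barrier is counted from the complex of the two partners. The calculation gives a barrier in electronic energy above the complex of the two partners at ωB97M-V/def2-TZVP//B3LYP-D3(BJ)/def2-SVP in the gas phase that comes to 20.4 kcal/mol. The blind forecast of 21.0 kcal/mol for the barrier in electronic energy above the complex of the two partners at ωB97M-V/def2-TZVP//B3LYP-D3(BJ)/def2-SVP in the gas phase came out 0.6 kcal/mol too high, which counts as a hit.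

What does it cost to bend each partner into shape? The electronic distortion energy of partner A at B3LYP-D3(BJ)/def2-SVP in the gas phase, 8.9 kcal/mol, is smaller than that of partner B, 10.1 kcal/mol. The 8.9 kcal/mol of electronic energy to distort partner A, the 10.1 kcal/mol of electronic energy to distort partner B and the electronic interaction energy of -14.5 kcal/mol between them add up to the barrier of 4.5 kcal/mol in electronic energy above the separated molecules at B3LYP-D3(BJ)/def2-SVP in the gas phase.

Where does the step end? We close with a -54.4 kcal/mol reaction energy in electronic energy between the minima at the two ends of the path at ωB97M-V/def2-TZVP//B3LYP-D3(BJ)/def2-SVP in the gas phase.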